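The question is how high the barrier of this step stands, and how large its reaction energy is, at each level of theory applied to it.

The first molecule, `CC(C)/[CH:6]=[S+:5]/[O-:1]`, carries an isopropyl group on C6. C6 is bonded to S5, which holds the positive formal charge, and S5 is bonded to O1, which holds the negative one. The second molecule, `FC(F)(F)C(F)(F)[CH:8]=[CH2:4]`, carries a pentafluoroethyl group on C8, while its other alkene carbon, C4, is a plain methylene end. The step as drawn is `CC(C)/[CH:6]=[S+:5]/[O-:1].FC(F)(F)C(F)(F)[CH:8]=[CH2:4]>>CC(C)[C@H:6]1[S:5][O:1][C@@H:8](C(F)(F)C(F)(F)F)[CH2:4]1`. As drawn, from left to right, this step is a 1,3-dipolar cycloaddition of a sulfine (a thiocarbonyl oxide) to an alkene.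

Two bonds form, C6-C4 and O1-C8. C6-S5 drops to a single bond, and so does C4-C8. The product is a ring of five atoms, running C6, S5, O1, C8, C4, with the isopropyl group on the carbon bonded to sulfur and the pentafluoroethyl group on the carbon bonded to oxygen. At the saddle point the reacting atoms form a ring of five atoms, and the transition state is endo.

The saddle point and the minima on both sides were optimised at B3LYP-D3(BJ)/def2-SVP, and each other level is a single point on those geometries. How high is the barrier at the level of the geometries, and what does each other level give?

Unless something else is named, an energy here is an electronic energy at B3LYP-D3(BJ)/def2-SVP in the gas phase, and a barrier is counted from the separated molecules. The step has an 8.3 kcal/mol barrier in electronic energy above the separated molecules at B3LYP-D3(BJ)/def2-SVP in the gas phase. Its two sides are separated by a -45.6 kcal/mol reaction energy in electronic energy between the separate, relaxed molecules of the two sides at B3LYP-D3(BJ)/def2-SVP in the gas phase.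

The next level to take is B3LYP/def2-SVP. The calculation arrives there at a 17.7 kcal/mol barrier in electronic energy above the separated molecules at B3LYP/def2-SVP//B3LYP-D3(BJ)/def2-SVP in the gas phase. Set against B3LYP-D3(BJ)/def2-SVP, B3LYP/def2-SVP//B3LYP-D3(BJ)/def2-SVP raises the barrier, counted from the separated molecules, by 9.4 kcal/mol, both in electronic energy in the gas phase. For the whole step this level's single points yield a -38.0 kcal/mol reaction energy in electronic energy between the separate, relaxed molecules of the two sides at B3LYP/def2-SVP//B3LYP-D3(BJ)/def2-SVP in the gas phase.

What remains is M06-2X/6-31G(d), a level with another functional and another basis set. Its single points place the saddle point at a 10.9 kcal/mol barrier in electronic energy above the separated molecules at M06-2X/6-31G(d)//B3LYP-D3(BJ)/def2-SVP in the gas phase. Set against B3LYP-D3(BJ)/def2-SVP, M06-2X/6-31G(d)//B3LYP-D3(BJ)/def2-SVP raises the barrier, counted from the separated molecules, by 2.6 kcal/mol, both in electronic energy in the gas phase. The two sides of the step are then separated by a -53.5 kcal/mol reaction energy in electronic energy between the separate, relaxed molecules of the two sides at M06-2X/6-31G(d)//B3LYP-D3(BJ)/def2-SVP in the gas phase. Outside that comparison, ωB97M-V/def2-TZVP, which benchmarks usually find more accurate, gives this step a barrier of 20.7 kcal/mol and a reaction energy of -35.9 kcal/mol on the same geometries.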